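We start with the bonds that form and break, and we write the whole step on the board: `[Ni:1]([Cl:5])([C@@H:4]([CH2:3]c1cncc(-c2ccsc2)c1)C(=O)OC)<-[P:6](c1ccccc1)(c1ccccc1)c1ccccc1>>[NiH:1]<-1(<-[P:6](c2ccccc2)(c2ccccc2)c2ccccc2)(<-[CH:3](=[CH:4]1C(OC)=O)c1cc(-c2cscc2)cnc1)[Cl:5]`. As drawn, Ni1-H3 forms while C3-H3 breaks; C3 joins Ni1 as part of the bound alkene. What happens here is the loss of a beta hydrogen from a nickel alkyl to the metal. Now we read what sits on the metal. The ligands on Ni1 at the start include triphenylphosphine and chloride. The metal also holds C4, which carries a methyl ester, and C4 is bonded to C3, which carries a pyridine ring with a thiophene ring attached. The source of both energies and geometries is OrbMol v2, a neural network potential.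

The drawing leaves several things open, and we put them as questions. Which spin state do we give the complex? The complex was taken as a singlet throughout. What contact links the metal to H3 and C3 before the hydrogen moves? At the start H3 and C3 are held by Ni1 in an agostic contact, which the drawing leaves out. How are the groups arranged around the metal at each end of the step? At the start C4 stands across Ni1 from P6, at the end the former H3 from Cl5; forms with the ligands rearranged were not computed. And how do the ester and the pyridine ring sit on the alkene? At the end the two groups on the bound alkene stand on opposite sides of the double bond.

Now we let the lengths tell us the shape, beginning with the atoms around the moving hydrogen. In the starting form C3-H3 measures 1.21 Å. In the starting form Ni1-C3 stands at 2.09 Å. We follow the hydrogen on its way to the metal. At the top of the barrier Ni1-H3 is 1.44 Å; it is 1.63 Å in the starting form and 1.42 Å in the final form. No length is given for C3-H3 in the transition structure, where the method is less certain. Next we turn to the carbon pair that becomes the alkene. C4-C3 runs from 1.48 Å through 1.40 Å at the top of the barrier to 1.37 Å. Ni1-C4 is 1.92 Å in the starting form and 2.02 Å at the top of the barrier. We also check the remaining ligands on the metal. At the top of the barrier Ni1-P6 reads 2.18 Å; it is 2.24 Å in the starting form and 2.14 Å in the final form. Ni1-Cl5 is 2.16 Å in the starting form, 2.21 Å at the top of the barrier and 2.24 Å in the final form.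

Now we come to the energies. OrbMol v2 aims to copy ωB97M-V/def2-TZVPD; a small network trained at that level on like steps corrected its electronic energies. Electronic energies contain no zero-point energy, and a hydrogen moves in this step. The zero is the first minimum, in gas-phase electronic energy. The path passes through a saddle point 3.3 kcal/mol above the start. The barrier belongs to one initial conformer. Counted from the start, the final form is 1.6 kcal/mol higher. In one direction, forward or back, the barrier is near the method's error. Counting zero-point energy, less than one kcal/mol is left of the reverse barrier.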